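The open-chain reactant `C/[C:1](O)=[C:2](\N)[CH:3]=[O:6]` carries its reacting atoms in a row of four. C1 bears a methyl group and a hydroxyl group, C2 bears an amino group, and C3 is the carbon of an aldehyde whose oxygen is O6. The product `C[C:1]1(O)[O:6][CH:3]=[C:2]1N` is a four-membered ring containing one oxygen atom. To reach it, C1-O6 forms. C1-C2 drops to a single bond. C2-C3 rises to a double bond. C3-O6 drops to a single bond. The reacting atoms form a ring of four atoms at the transition state, and C1 ends up with four substituents other than hydrogen.

From the structures alone, the forecaster reasoned that the small ring and the loss of conjugation in the chain should make the step costly in energy. It reasoned that a product lying above the reactant should place the transition state close to the product, that is, late. The forecaster thought the amino group would push electron density toward O6 (a mistake, since in the reactant the nitrogen lone pair donates to C1, not O6) and so help the closure, but it expected this help to be limited and the barrier to stay high. The forecaster argued that only one bond forms and that the reorganisation of the chain should be a single event, so the path was expected to run in one stage.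

Two conventions are needed for what comes next. First, energies are given in electronic energy at B3LYP-D3(BJ)/def2-SVP in the gas phase, unless something else is named, and a barrier is counted from the minimum at the reactant end of the path. Second, by bond order is meant the Wiberg bond order in the IAO basis.

The height of the climb is the opening question. The calculation gives a barrier of 55.3 kcal/mol in electronic energy above the minimum at the reactant end of the path at B3LYP-D3(BJ)/def2-SVP in the gas phase. On the same geometries it gives a barrier of 52.3 kcal/mol in electronic energy above the minimum at the reactant end of the path at ωB97M-V/def2-TZVP//B3LYP-D3(BJ)/def2-SVP in the gas phase. On the height: the blind forecast of 39.0 kcal/mol for the barrier in electronic energy above the minimum at the reactant end of the path at B3LYP-D3(BJ)/def2-SVP in the gas phase came out 16.3 kcal/mol too low.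

Where along the bond changes does the top lie? According to the calculation, the transition state comes at 27% of the stretch of the path in which the bonds change. On the position: the blind forecast that the transition state would be late does not hold: judged by how far the bond changes have come, the transition state is early.

Beyond the top, the quantity to watch is the distance between C1 and O6 and the bond order that goes with it. In the calculation, C1-O6 reaches half of its change at 46% of the stretch of the path in which the bonds change. A nearby point of the path shows the molecule in that region: 51% into the stretch of the path in which the bonds change, the electronic energy at B3LYP-D3(BJ)/def2-SVP in the gas phase stands at 52.9 kcal/mol above the minimum at the reactant end of the path; C1-O6 is 1.96 Å long (bond order 0.50).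

How do the changes in the chain distribute themselves over the path? On this: the blind forecast that the path would run in one stage holds: along the path the bonds change in one stage.

What remains is the state of the ring at the end of the stretch, where the contact between C1 and O6 and the energy can be read once again. According to the calculation, 100% into the stretch of the path in which the bonds change, the electronic energy at B3LYP-D3(BJ)/def2-SVP in the gas phase stands at 40.8 kcal/mol above the minimum at the reactant end of the path; C1-O6 is 1.53 Å long (bond order 0.81).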